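`COC(=O)C[N+:4](=[CH2:7])[O-:6].CCC[C:3]#[N:2]`

Five atoms make up the ring in which the bonds change: C3, N2, C7, N4 and O6, read from the drawn reaction `COC(=O)C[N+:4](=[CH2:7])[O-:6].CCC[C:3]#[N:2]>>CCC[C:3]1=[N:2][CH2:7][N:4](CC(=O)OC)[O:6]1`. The step drawn here, read from left to right, is a 1,3-dipolar cycloaddition of a nitrone to a cyano group. Partner A is `[CH2:7]=[N+:4]([O-:6])CC(=O)OC`, which bears N4, O6 and C7, and partner B is `CCC[C:3]#[N:2]`, which bears N2 and C3.

What can be read off before any number? C7 is a bare methylene end, doubly bonded to N4, which carries a formal positive charge; O6, also on N4, carries the formal negative charge. N4 also holds a methylene that bears the ester group. In partner B, C3 carries a propyl chain and is triply bonded to N2. Two bonds form, C7-N2 and O6-C3. C7-N4 drops to a single bond, and N2-C3 drops from a triple to a double bond. No bond is drawn as breaking.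

That leaves open questions. Is there an intermediate on the way? The path runs in one stage. How close are the new partners at the saddle point? The optimised structure has lengths of 2.05 Å for C7-N2 and 1.92 Å for O6-C3 at the transition state. The finished ring has C7-N2 measuring 1.46 Å at the product end of the path and O6-C3 measuring 1.37 Å. Is this structure a true saddle point? It has a single imaginary frequency of 416i cm-1, and of the stretching of the two forming bonds in the imaginary mode, C7-N2 makes up 54%.

By bond order is meant the Wiberg bond order in the IAO basis, by charge the IAO charge, at B3LYP-D3(BJ)/def2-SVP. How far has each bond come, then? The bond order of C7-N2 at the transition state, 0.39, and that of O6-C3, 0.40, are about the same. The two drawn multiple bonds stand at a C7-N4 bond order of 1.39 at the transition state and an N2-C3 bond order of 2.42. N4-O6, drawn single on both sides, shows an N4-O6 bond order of 1.13. Does one new bond run ahead of the other? At the transition state, C7-N2 and O6-C3 are about equally far along, and along the path C7-N2 and O6-C3 change together. Where does this point lie between the two ends? The two forming bonds have made 38% of their change in bond order on average at the transition state, and this is an early transition state.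

Which pairing of frontier orbitals lies closer? The gap from the HOMO of partner B to the LUMO of partner A at B3LYP-D3(BJ)/def2-SVP, 7.9 eV, is larger than the gap from the HOMO of partner A to the LUMO of partner B at B3LYP-D3(BJ)/def2-SVP, 6.9 eV.

How high is the climb? What follows is electronic energy at PBE0-D3(BJ)/def2-TZVP on geometries from B3LYP-D3(BJ)/def2-SVP in the gas phase, with each barrier counted from the separated molecules, wherever nothing else is named. The calculation gives a barrier of 9.3 kcal/mol above the separated molecules, in electronic energy at PBE0-D3(BJ)/def2-TZVP//B3LYP-D3(BJ)/def2-SVP in the gas phase. What does it cost to bend each partner into shape, and what pays for it? The electronic distortion energy of partner A at B3LYP-D3(BJ)/def2-SVP in the gas phase, 21.5 kcal/mol, is larger than that of partner B, 8.7 kcal/mol. With the smaller basis the balance reads as follows: the 21.5 kcal/mol of electronic energy to distort partner A, the 8.7 kcal/mol of electronic energy to distort partner B and the electronic interaction energy of -24.5 kcal/mol between them add up to the barrier of 5.7 kcal/mol in electronic energy above the separated molecules at B3LYP-D3(BJ)/def2-SVP in the gas phase.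

Where does the step end, once the ring is closed? The calculation places it at a -31.7 kcal/mol reaction energy between the separate, relaxed molecules of the two sides, in electronic energy at PBE0-D3(BJ)/def2-TZVP//B3LYP-D3(BJ)/def2-SVP in the gas phase.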